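`COC(=O)C[C:2]#[N+:5][S-:3].c1coc([C:1]#[CH:7])n1>>COC(=O)C[c:2]1[n:5][s:3][c:1](-c2ncco2)[cH:7]1`

`Fc1ccccc1[C:2]#[N+:5][S-:3].c1coc([C:1]#[CH:7])n1>>Fc1ccccc1-[c:2]1[n:5][s:3][c:1](-c2ncco2)[cH:7]1`

As drawn, from left to right, either reaction is a 1,3-dipolar cycloaddition of a nitrile sulfide to an alkyne.

Both reactions share one alkyne, `[CH:7]#[C:1]c1ncco1`: an oxazole ring with an ethynyl group on the ring carbon between its oxygen and nitrogen. C1 is the alkyne carbon bonded to that ring, and C7 is the terminal alkyne carbon, which carries hydrogen. Both also share the reacting chain of the nitrile sulfide, in which C2 is the nitrile carbon, N5 bears the formal positive charge and S3 the formal negative charge. In the (methoxycarbonyl)methyl member and the 2-fluorophenyl member alike, C2-C7 forms between the nitrile carbon and the terminal alkyne carbon, and S3-C1 forms between sulfur and the alkyne carbon bonded to the oxazole. No bond breaks as drawn; C2-N5 and C7-C1 are drawn as triple bonds in the reactants and as ring bonds in the products.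

The one group changed is the group on C2, an atom that gains a bond. In the (methoxycarbonyl)methyl member, `COC(=O)C[C:2]#[N+:5][S-:3]`, a methylene carbon is attached to C2 and carries a methyl ester. In the 2-fluorophenyl member, `Fc1ccccc1[C:2]#[N+:5][S-:3]`, a benzene ring is attached directly to C2, with fluorine on the ring carbon next to the point of attachment. The products, `COC(=O)Cc1cc(-c2ncco2)sn1` and `Fc1ccccc1-c1cc(-c2ncco2)sn1`, are isothiazoles, five-membered rings with the oxazole on the carbon bonded to sulfur and the changed group on the carbon bonded to nitrogen.

Every barrier below is an electronic energy in the gas phase; either member's barrier starts from the separated molecules; one set of geometries, from B3LYP-D3(BJ)/def2-SVP, serves both levels; at 1.0 kcal/mol or less a gap counts as too close to call. At B3LYP-D3(BJ)/def2-SVP, the (methoxycarbonyl)methyl member has a barrier of 2.9 kcal/mol and the 2-fluorophenyl member one of 4.6 kcal/mol: the two lie 1.7 kcal/mol apart, and the (methoxycarbonyl)methyl member has the lower barrier. For the (methoxycarbonyl)methyl member the barrier at ωB97M-V/def2-TZVP is 8.3 kcal/mol, for the 2-fluorophenyl member it is 9.3 kcal/mol; the gap, 1.0 kcal/mol, is too close to call. Going from B3LYP-D3(BJ)/def2-SVP to ωB97M-V/def2-TZVP, the barrier of the (methoxycarbonyl)methyl member moves by +5.4 kcal/mol, that of the 2-fluorophenyl member by +4.7 kcal/mol: the gap (the 2-fluorophenyl member's barrier less the (methoxycarbonyl)methyl member's) goes from +1.7 kcal/mol to +1.0 kcal/mol and so moves by 0.7 kcal/mol. Taking the counted pairs of the class together, 343 pairs of 273 reactions, by size, the median move is 3.8 kcal/mol for a barrier and 0.3 kcal/mol for a gap, and eight gaps of ten move by 0.7 kcal/mol or less; 116 of the pairs have a gap that is called at B3LYP-D3(BJ)/def2-SVP: at ωB97M-V/def2-TZVP the order is kept in 96 of these, turned round in none and too close to call in 20; the count takes in this pair too. Turning to a further pair of the class, the gap at ωB97M-V/def2-TZVP is usually found within 0.7 kcal/mol of the gap at B3LYP-D3(BJ)/def2-SVP; a barrier by itself moves by 3.8 kcal/mol in the median, at least twice as far as a gap (0.3 kcal/mol); these numbers leave aside how near either level comes to the truth. Here the gap moves by 0.7 kcal/mol, which is within the allowance of 0.7 kcal/mol; the (methoxycarbonyl)methyl member has the lower barrier at B3LYP-D3(BJ)/def2-SVP; at ωB97M-V/def2-TZVP the two are too close to call.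

How often such an estimate holds was counted on some computed cases of the class; for further cases it may hold less often.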